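`C[c:8]1[n:2][n:4](-c2cccc(OC(F)(F)F)c2)[c:1](=O)[o:5]1`

The bonds that have to be broken are C8-O5 and N4-C1, and none has to be made between atoms that start apart, in the reaction as drawn: `C[c:8]1[n:2][n:4](-c2cccc(OC(F)(F)F)c2)[c:1](=O)[o:5]1>>C[C:8]#[N+:2][N-:4]c1cccc(OC(F)(F)F)c1.O=[C:1]=[O:5]`.

As drawn, from left to right, this step is a loss of carbon dioxide from a 1,3,4-oxadiazol-2(3H)-one to a nitrile imine.

The reactant, `C[c:8]1[n:2][n:4](-c2cccc(OC(F)(F)F)c2)[c:1](=O)[o:5]1`, is a five-membered ring of two carbons, two nitrogens and one oxygen, with a carbonyl group on one of the ring carbons. By labels, C8 carries a methyl group and is bonded to N2 and O5. N2 is bonded to N4, and N4 carries the aryl group and is bonded to C1. C1 carries the carbonyl oxygen and is bonded to O5. The aryl group is a benzene ring with a trifluoromethoxy group meta to N4.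

The product side holds two separate molecules. One is carbon dioxide, `O=[C:1]=[O:5]`, made up of C1, O5 and the carbonyl oxygen of the reactant. Losing its bond to N4 and keeping O5, C1 ends up with two double bonds, and C1-O5 rises to a double bond. The other is the nitrile imine, `C[C:8]#[N+:2][N-:4]c1cccc(OC(F)(F)F)c1`, an open chain of C8, N2 and N4. Its C8 end bears the methyl group, and its N4 end bears the aryl group. C8-N2 is drawn as a triple bond here. N2 has a formal positive charge and N4 a formal negative charge, and the reactant as drawn has no formal charges.

Electronic energies in the gas phase are used throughout; the two levels differ in how the energy is computed, not in the structures: the geometries are those of B3LYP-D3(BJ)/def2-SVP; a reaction energy is the difference between the separate, relaxed molecules of the two sides.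

This step's reaction energy is 43.8 kcal/mol at B3LYP-D3(BJ)/def2-SVP and 48.0 kcal/mol at ωB97M-V/def2-TZVP: the reaction energy shifts by +4.2 kcal/mol.

Within the class, over 111 counted steps, the shift has a median of +4.0 kcal/mol, eight of ten from +3.3 kcal/mol to +4.9 kcal/mol; this step, one of those counted, lies inside that span.

Given a further step of the class, the reaction energy at ωB97M-V/def2-TZVP is estimated as the one at B3LYP-D3(BJ)/def2-SVP plus 4.0 kcal/mol, allowing 0.9 kcal/mol, as far as that span reaches from the median; it is the shift's spread that the margin measures: how near either level comes to the true value is another matter.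

This step by the rule: 43.8 kcal/mol plus 4.0 kcal/mol comes to 47.8 kcal/mol, where ωB97M-V/def2-TZVP gives 48.0 kcal/mol, 0.2 kcal/mol away, inside the margin.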